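Of the two new bonds to hydrogen in the reaction below, which is the shorter at the transition state?

The reaction as drawn is `O=S(=O)(NC(Nc1nccc(n1)C)=O)c1c(cccc1)[C@@](OCC(F)(F)F)([NH2+:2]CCC)[O-:9].c1c[nH:6][c:8](cc1)=[O:3]>>C(C(F)(F)F)O[C@@](c1c(S(=O)(=O)NC(=O)Nc2nc(C)ccn2)cccc1)([OH:9])[NH:2]CCC.c1[c:8]([n:6]ccc1)[OH:3]`. What happens here is a proton relay by way of 2-pyridone that turns a zwitterionic tetrahedral adduct into the neutral one.

Consider the substrate. Its central carbon carries four groups: O9 with a formal negative charge, N2 with a formal positive charge, a trifluoroethoxy group, and a benzene ring. That ring bears, on the neighbouring ring carbon, a sulfonylurea chain that closes on a methylpyrimidine. N2 also holds a propyl group and two hydrogens, one of them H2. The pyridone is a six-membered ring in which N6 carries H6 and its neighbour C8 carries O3 as a double-bonded oxygen.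

Two bonds form in this step, O9-H6 and H2-O3, and two break, N2-H2 and N6-H6. O3-C8 becomes a single bond. In the products both formal charges are gone, N6 is bare, and O3 holds the former H2 as a hydroxy group.

Throughout, GFN2-xTB yielded the Wiberg bond orders. The drawing leaves several matters open. Is the new bond on O9 the shorter, or the one on O3? Which of the two breaking bonds is the longer at the saddle point? How far has O3-C8 moved from its drawn double bond?

The reactant has N2-H2 of length 1.05 Å in the path's first minimum and N6-H6 at 1.05 Å at the reactant end. On the forming side of the saddle point, O9-H6 at the transition state, 1.15 Å, is shorter than H2-O3, 1.48 Å. On the breaking side, N6-H6 at the saddle point, 1.36 Å, is longer than N2-H2, 1.11 Å. The product has O9-H6 measuring 1.00 Å at the path's end and H2-O3 at 1.01 Å at the path's product end.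

What do the bond orders say of the same picture? For the forming bonds, the computed structure has O9-H6 with a bond order of 0.51 at the saddle and H2-O3 with a bond order of 0.20. For the breaking bonds, it has N2-H2 with a bond order of 0.68 and N6-H6 with a bond order of 0.36. The ring's carbon-oxygen bond appears as O3-C8 with a bond order of 1.40.

How high does the barrier lie, and where does the step finish? Here, energies are gas-phase electronic energy, counted from the minimum on the reactant side, save where noted; at the start of the path the molecules lie together as a single complex. Energies and geometries were obtained with OrbMol v2, which is a neural network potential. The computation finds a barrier of 4.9 kcal/mol. For the step as drawn, it also yields a reaction energy that comes to -0.6 kcal/mol between the minima at either end, the products staying together as one complex. One initial conformer lies behind the barrier. The potential was built to copy ωB97M-V/def2-TZVPD. One shift fitted to DFT on similar steps lowered the energy of the saddle point by three tenths of a kcal/mol.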